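Start with what hangs on the ring in `CC(C)O[C:7]1=[CH:4][CH2:6][CH2:3]1`: an isopropyl ether oxygen sits directly on C7, one of the two alkene carbons. That oxygen is the ring's one substituent, and its other bond goes to the secondary carbon of the isopropyl group, which carries two methyl groups. C7 has no hydrogen; its three neighbours are the oxygen, C4 and C3. C4 is the other alkene carbon and bears one hydrogen. C6 and C3 are ring methylene carbons with two hydrogens each, C6 attached to C4 and C3 attached to C7. The ring as drawn has four atoms, in the order C7, C4, C6, C3, closed by the bond from C3 back to C7. The step as drawn is `CC(C)O[C:7]1=[CH:4][CH2:6][CH2:3]1>>CC(C)O[C:7]([CH:4]=[CH2:6])=[CH2:3]`. The step drawn here, read from left to right, is an electrocyclic ring opening of a cyclobutene.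

Note to self: all four ring bonds change, and the isopropyl group and its carbon-oxygen bond to C7 stay untouched. One bond breaks as drawn: C6-C3, the ring bond between the two methylene carbons, which touches neither alkene carbon. No bond forms between atoms that were unconnected in the reactant, and no hydrogen moves. C6-C4 rises to a double bond, C7-C3 rises to a double bond, and C4-C7 drops to a single bond. What is new in `[CH2:6]=[CH:4][C:7](=[CH2:3])OC(C)C` is an open chain with no ring left: two double bonds, each ending in a methylene carbon, C6 and C3, joined through the single bond between C4 and the oxygen-bearing C7.

The geometries come from B3LYP-D3(BJ)/def2-SVP; the barriers, electronic energies in the gas phase, count from the reactant at its lowest located minimum. From M06-2X/def2-TZVP to ωB97M-V/def2-TZVP this step's barrier goes from 40.5 kcal/mol to 40.2 kcal/mol: by -0.3 kcal/mol. For that change the class's median is +0.3 kcal/mol over 208 steps computed alike; eight of ten lie between 0.0 kcal/mol and +0.9 kcal/mol; this step lies under the lower end of that span. Between M06-2X/def2-TZVP and ωB97M-V/def2-TZVP the class's median move is small, +0.3 kcal/mol: on a next step of this class computed alike it is the allowance that counts: 0.6 kcal/mol around the barrier at M06-2X/def2-TZVP with the median added, as in eight of ten or more of these steps. This step's own sum, 40.8 kcal/mol, misses its barrier at ωB97M-V/def2-TZVP by 0.6 kcal/mol: within the allowance.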